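I start with the two structures as drawn. The diene `Br[C:3]([CH:5]=[CH2:6])=[CH2:8]` carries a bromine atom on C3. C3 holds the methylene end C8 by a double bond and is joined to C5. C5 bears one hydrogen and is double-bonded to the other methylene end, C6. That gives me two diene ends, C8 next to the bromine-bearing carbon and C6 one atom further out.

The alkene `CO/[CH:7]=[CH:9]/C=O` has a methoxy group on C7 and a formyl group on C9. Each of its two carbons carries one substituent, and each is different. I write that down.

Now the fork. Each diene end must bond to one alkene carbon, and there are two ways to pair them. In the para pairing, C6-C9 and C8-C7 form. The methoxy carbon then joins the methylene end beside the bromine-bearing carbon. In the meta pairing, C6-C7 and C8-C9 form. The formyl carbon takes that place instead.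

The rest of the change is common to both pairings. C5-C3 rises to a double bond. C6-C5 and C3-C8 drop to single bonds, and the alkene bond C7-C9 drops to a single bond too. Here is the para pairing in full: `Br[C:3]([CH:5]=[CH2:6])=[CH2:8].CO/[CH:7]=[CH:9]/C=O>>CO[C@H:7]1[CH2:8][C:3](Br)=[CH:5][CH2:6][C@@H:9]1C=O`.

Each pairing goes by two names, endo and exo, with the same bonds made under both. That makes four paths from the same two molecules: endo para, endo meta, exo meta, exo para. In all four, the reacting atoms form a ring of six atoms at the transition state.

I have three open questions. How far have the new bonds come on each path? How high is each barrier from the common zero? Can the four be told apart at all?

I fix the convention for what I read next. Charges are IAO charges and bond orders are Wiberg bond orders in the IAO basis, at B3LYP-D3(BJ)/def2-SVP.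

I take the para pairing under its endo name. The optimised structure has C6-C9 at 2.33 Å and C8-C7 at 2.14 Å at the transition state of the endo para path.

I move to the meta pairing, endo name again. Here I read C6-C7 at 2.14 Å and C8-C9 at 2.32 Å at the transition state of the endo meta path.

The same pairing under its exo name comes next. The computed structure has C6-C7 at 2.06 Å and C8-C9 at 2.32 Å at the transition state of the exo meta path.

I go back to para for the fourth path, exo this time. I find C6-C9 at 2.50 Å and C8-C7 at 1.97 Å at the transition state of the exo para path.

That settles the geometry, and I turn to the heights. Barriers are counted from the separated molecules; unless something else is named they are given in electronic energy, in the gas phase, at ωB97M-V/def2-TZVP//B3LYP-D3(BJ)/def2-SVP. In rising order of the barrier in electronic energy above the separated molecules at ωB97M-V/def2-TZVP//B3LYP-D3(BJ)/def2-SVP in the gas phase: the endo meta path, 23.3 kcal/mol, and the endo para path, 23.4 kcal/mol, and the exo meta path, 23.8 kcal/mol, and the exo para path, 24.1 kcal/mol, about the same.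

What about the two endo paths, side by side? In the calculation, the barrier in electronic energy above the separated molecules at ωB97M-V/def2-TZVP//B3LYP-D3(BJ)/def2-SVP in the gas phase of the endo meta path and that of the endo para path lie 0.1 kcal/mol apart, which counts as about the same. The endo meta path and the endo para path lie too close to name a winner.

I check the two names of the meta pairing against each other. The barrier in electronic energy above the separated molecules at ωB97M-V/def2-TZVP//B3LYP-D3(BJ)/def2-SVP in the gas phase of the exo meta path and that of the endo meta path lie 0.5 kcal/mol apart, which counts as about the same.

How wide is the whole set? The four paths span a range of 0.8 kcal/mol between the lowest and the highest value of the barrier in electronic energy above the separated molecules at ωB97M-V/def2-TZVP//B3LYP-D3(BJ)/def2-SVP in the gas phase in the series.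

Now the reaction energies. In rising order of the reaction energy in electronic energy between the separate, relaxed molecules of the two sides at ωB97M-V/def2-TZVP//B3LYP-D3(BJ)/def2-SVP in the gas phase: the endo para path, -39.6 kcal/mol, and the exo para path, -39.6 kcal/mol, and the endo meta path, -39.3 kcal/mol, and the exo meta path, -39.0 kcal/mol, about the same.

What sets the transition states apart? I go one question at a time. Where does each one stand along its path? The transition state of the endo para path is early, and the transition state of the endo meta path is early. The transition state of the exo para path is early, and the transition state of the exo meta path is central.

Which new bond has come further on the exo para path? C8-C7 is further along than C6-C9 at the transition state of the exo para path.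

Last I ask about the charges on the two diene ends. I begin with the end beside the bromine-bearing carbon. In rising order of the charge on C8 at the transition state: the endo para path, -0.30 e; the exo para path, -0.27 e, and the endo meta path, -0.25 e, and the exo meta path, -0.25 e, about the same.

I turn to the other end and compare the two endo paths. The calculation has a charge of -0.24 e on C6 at the transition state of the endo para path beside a charge of -0.28 e on C6 at the transition state of the endo meta path.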